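Let us put on the board what the forecaster could see, and what not. It had the two drawn structures, `C/[CH:9]=[C:3](\C)[N:1](C)[C:5](=O)O` going to `C/N=C(\C)C(C)C(=O)O`, the bonds that change, the level and the medium. It had no number from the calculation.

We read the drawing ourselves. The carboxyl carbon C5 sits on N1. N1 is joined to C3, and C3 is doubly bonded to C9. In the product C5 sits on C9. C5-C9 forms and N1-C5 breaks. N1-C3 rises to a double bond and C3-C9 drops to a single bond. With labels the step is `C/[CH:9]=[C:3](\C)[N:1](C)[C:5](=O)O>>C[CH:9]([C:5](=O)O)/[C:3](C)=[N:1]/C`. The reacting atoms C9, C3, N1 and C5 make a ring of four atoms at the transition state.

Now the reasoning from the structures alone. The forecaster pictured the nitrogen lone pair pushing electron density onto C9, which would then add to C5. The forecaster judged C5 to be a poor electrophile, since the hydroxyl oxygen was thought to donate into the carbonyl group. It reasoned that the four-membered arrangement would have to be bent, so the climb should be a hard one. The forecaster thought the methyl groups on C3, C9 and N1 would trim that climb only slightly. For C5-C9 the forecaster expected a bond already substantially made at the saddle point, because C9 would have to come close before N1 could let the carboxyl group go. For N1-C5 the forecaster expected a bond stretched well beyond its ordinary length, since such a bond should loosen once the lone pair is diverted toward C3. With one bond pictured as partly made and the other as partly broken, the forecaster judged that the transition state would be central.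

We turn to the optimised saddle point, geometry first. The new bond stands at a C5-C9 distance of 1.97 Å at the transition state, against a C5-C9 distance of 1.52 Å at the product end of the path. For this bond, the blind forecast of 2.02 Å for C5-C9 at the transition state is 0.05 Å longer than the calculated value and counts as a hit. The departing bond starts from an N1-C5 distance of 1.37 Å at the reactant end of the path, and the saddle point has an N1-C5 distance of 1.52 Å at the transition state. The forecast of 1.92 Å for N1-C5 is 0.40 Å longer than the calculated value.

The motion across the top comes with a single imaginary frequency of 541i cm-1, and C5-C9 makes up 89% of the stretching of the two forming and breaking bonds in the imaginary mode.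

How far along is each bond? One convention before we answer: by bond order is meant the Wiberg bond order in the IAO basis, by charge the IAO charge, at B3LYP-D3(BJ)/def2-SVP. In those terms C5-C9 has made 50% of its change in bond order at the transition state, while N1-C5 has made 32% of its change in bond order. We also note that on average the two forming and breaking bonds stand at 41% of their change in bond order. On where the saddle point sits along the path, the blind forecast that the transition state would be central holds: the transition state is central.

That leaves the height of the climb. We fix the convention once: what follows is electronic energy at ωB97M-V/def2-TZVP on geometries from B3LYP-D3(BJ)/def2-SVP in the gas phase wherever nothing else is named, with each barrier counted from the minimum at the reactant end of the path. Between the two ends of the path we find a 4.2 kcal/mol reaction energy in electronic energy between the minima at the two ends of the path at ωB97M-V/def2-TZVP//B3LYP-D3(BJ)/def2-SVP in the gas phase. The saddle point itself stands for a barrier in electronic energy above the minimum at the reactant end of the path at ωB97M-V/def2-TZVP//B3LYP-D3(BJ)/def2-SVP in the gas phase that comes to 51.9 kcal/mol. Set against that number, the blind forecast of 39.0 kcal/mol for the barrier in electronic energy above the minimum at the reactant end of the path at ωB97M-V/def2-TZVP//B3LYP-D3(BJ)/def2-SVP in the gas phase lies 12.9 kcal/mol under the calculated value.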